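`O=C(C(F)(F)F)[C:3]1=[CH:6][CH:13]=[CH:7][CH2:11][CH2:1]1.[CH:2]#[CH:10]`

H11-C2 and H1-C10 have to be made, H11-C11 and C1-H1 broken in `O=C(C(F)(F)F)[C:3]1=[CH:6][CH:13]=[CH:7][CH2:11][CH2:1]1.[CH:2]#[CH:10]>>O=C(C(F)(F)F)[c:3]1[cH:6][cH:13][cH:7][cH:11][cH:1]1.[CH2:2]=[CH2:10]`: what does this step do to each molecule, and how high is its barrier?

The step drawn here, read from left to right, is a transfer of two hydrogens from a cyclohexadiene to an alkyne, drawn as one step.

Let us start with the cyclohexadiene. It is a six-membered carbon ring in which C11 and C1 are neighbouring methylene carbons, with H11 one of the two hydrogens on C11 and H1 one of the two on C1. Its ring holds two double bonds, C13-C7 and the one joining C3 to C6, with the single bond C6-C13 between them. C6, C13 and C7 bear one hydrogen each, and C3, the neighbour of C1, bears a carbonyl group that carries a trifluoromethyl group. The other molecule is acetylene, with a triple bond C2-C10 and one hydrogen on each carbon. H11 passes to C2 and H1 passes to C10. New in the products are a benzene ring, with one hydrogen each on C11 and C1, and ethene, with C2-C10 a double bond and two hydrogens on each of its carbons.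

Electronic energies in the gas phase, barriers from the separated molecules; both levels on geometries from B3LYP-D3(BJ)/def2-SVP.

Between B3LYP-D3(BJ)/def2-SVP and ωB97M-V/def2-TZVP this step's barrier moves by +11.0 kcal/mol: from 21.8 kcal/mol to 32.8 kcal/mol.

In its class the 46 steps computed alike have a median move of +11.0 kcal/mol; eight of ten are found in the span from +10.8 kcal/mol to +11.4 kcal/mol: this step lies inside that span.

On a next step computed alike the B3LYP-D3(BJ)/def2-SVP barrier and the class's median together estimate the barrier that ωB97M-V/def2-TZVP would give, allowance 0.4 kcal/mol: for eight of ten or more of the counted steps the allowance was enough.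

If nothing is added, this step's barrier at B3LYP-D3(BJ)/def2-SVP is 11.0 kcal/mol off the one at ωB97M-V/def2-TZVP; adding the median gives 32.8 kcal/mol and leaves 0.0 kcal/mol: within the allowance.

The 46 steps counted include this step.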